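`Cl[C:4]#[N+:8][N-:5]c1ccccc1.COC(OC)[C:7]#[CH:6]>>COC(OC)[c:7]1[c:4](Cl)[n:8][n:5](-c2ccccc2)[cH:6]1`

`Cl[C:4]#[N+:8][N-:5]c1ccccc1.N#Cc1cccc([C:7]#[CH:6])c1>>N#Cc1cccc(-[c:7]2[c:4](Cl)[n:8][n:5](-c3ccccc3)[cH:6]2)c1`

One class holds both reactions shown: taken from left to right as drawn, either one is a 1,3-dipolar cycloaddition of a nitrile imine to an alkyne.

One swap separates the two drawings: the group on C7 is dimethoxymethyl in the dimethoxymethyl member and 3-cyanophenyl in the 3-cyanophenyl member. The left-hand side of each reaction holds two molecules. The nitrile imine is the same in both: chlorine on C4, a triple bond between C4 and N8, a positive formal charge on N8, and a negative formal charge on N5, which carries the phenyl group. The alkyne has its triple bond between C7 and C6, with hydrogen on C6 and the varied group on C7. The right-hand side holds one molecule, with a ring of five atoms running C4, N8, N5, C6, C7 and no formal charges. Two bonds form, the same in both members: C4-C7 and N5-C6. The two triple bonds are gone: C4 and N8 are now joined by a ring bond, and so are C7 and C6.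

The varied group sits directly on C7, an atom whose bonds change, on both sides of each reaction. On the right-hand side, C7 is a ring atom next to C4 and C6. In the dimethoxymethyl member, the group's central carbon is bonded to C7 and holds both methoxy groups, which puts their oxygens two bonds from C7. In the 3-cyanophenyl member, a benzene ring carbon is bonded to C7, and the cyano group stands further off, meta to that bond.

The level B3LYP-D3(BJ)/def2-SVP and electronic energy are common to the four reaction energies; a reaction energy is, for both members, the difference between the separate, relaxed molecules of the two sides, left-hand side subtracted from right-hand side; lower means more negative or less positive, and a lower member is named only where the two differ by more than 1.0 kcal/mol; the same structures, those optimised in the gas phase, are used in both media.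

In the gas phase the dimethoxymethyl member shows a reaction energy of -116.1 kcal/mol, the 3-cyanophenyl member one of -113.5 kcal/mol: a difference of 2.6 kcal/mol, and the dimethoxymethyl member lies lower.

In a conductor-like polarizable continuum model of toluene, -115.3 kcal/mol is computed as the reaction energy of the dimethoxymethyl member, -113.0 kcal/mol as that of the 3-cyanophenyl member; the difference comes to 2.3 kcal/mol, and the lower value belongs to the dimethoxymethyl member.

Subtracting the dimethoxymethyl member's reaction energy from the 3-cyanophenyl member's gives the energy of a formal exchange: the 3-cyanophenyl member's reaction forwards, the dimethoxymethyl member's backwards.

The step from the gas phase to the conductor-like model of toluene changes the reaction energy of the dimethoxymethyl member by +0.8 kcal/mol and that of the 3-cyanophenyl member by +0.5 kcal/mol; that takes the difference from +2.6 kcal/mol to +2.3 kcal/mol: a change of 0.3 kcal/mol.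

In this class, where 114 pairs of 136 reactions are counted, one reaction energy shifts by 0.8 kcal/mol and a pair's difference by 0.3 kcal/mol (median sizes); in eight pairs out of ten the difference changes by 0.7 kcal/mol at most; a lower member can be named in the gas phase in 87 pairs: in the conductor-like model of toluene the same member is lower in 83, the other in none, and the call is too close in 4; that count includes this pair.

For one more pair from the class, take the difference in the conductor-like model of toluene to be its value in the gas phase: within 0.7 kcal/mol of that value eight times out of ten; the ranking is kept in 83 of 87 ranked pairs; the 0.3 kcal/mol of a difference compares with 0.8 kcal/mol for a reaction energy on its own: at least double; whether the continuum model is right in itself, these counts do not say.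

The rule, applied to this pair, misses by 0.3 kcal/mol, within the 0.7 kcal/mol allowed; the dimethoxymethyl member stays the lower member, in the gas phase and in the conductor-like model of toluene.

How often such an estimate holds was counted on some computed cases of the class; for further cases it may hold less often.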